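Let's start with what you can read off the drawing, the groups on and next to the reacting atoms: `CC(=O)[C:7]1=[CH:9][CH2:8][C:2](=O)[O:4][CH2:3]1>>CC(=O)[C:7]([CH:9]=[CH2:8])=[CH2:3].O=[C:2]=[O:4]`. The step drawn here, read from left to right, is a retro-hetero-Diels-Alder loss of carbon dioxide from a 3,6-dihydro-2-pyranone to a diene. What do you see in the reactant? It is a ring of six atoms, running C7, C9, C8, C2, O4, C3 and closing back to C7. What sits on C2? A carbonyl oxygen outside the ring, with O4 inside it, so C2 and O4 belong to a cyclic ester group. C8 and C3 are both methylene carbons: C8 stands between C9 and C2, and C3 stands between O4 and C7. The double bond of the ring is C7-C9. C9 carries one hydrogen. C7 carries none; it bears the acetyl group, which lies outside the ring, and no bond of that group is among those that change.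

Which bonds change, then? Two single bonds of the ring break: C8-C2, between a methylene carbon and the carbonyl carbon, and C3-O4, between the other methylene carbon and the ring oxygen. No bond forms between atoms that were apart. The other changes are changes of order. C8-C9 rises to a double bond, C7-C3 rises to a double bond, and C9-C7 drops to a single bond. O4-C2 rises to a double bond.

What comes out? C2 departs with both its oxygens as carbon dioxide, `O=C=O`. The open-chain diene `[CH2:8]=[CH:9][C:7](=[CH2:3])C(C)=O` remains, with methylene ends at C8 and C3 and the acetyl group on C7.

Electronic energies in the gas phase, barriers from the reactant at its lowest located minimum; both levels on geometries from B3LYP-D3(BJ)/def2-SVP. The barrier of this step: 41.5 kcal/mol at B3LYP/def2-SVP; 40.7 kcal/mol at B3LYP-D3(BJ)/def2-SVP; the move, -0.8 kcal/mol. Its class, 476 steps computed alike, has a median of -1.0 kcal/mol for that change, with eight of ten from -1.7 kcal/mol to -0.1 kcal/mol: this step lies inside that span. What to allow for on a next step of this class computed alike: 0.9 kcal/mol around the barrier at B3LYP/def2-SVP with the class's median added, as in eight of ten or more of these steps. For this step the sum is 40.5 kcal/mol and the barrier at B3LYP-D3(BJ)/def2-SVP 40.7 kcal/mol: 0.2 kcal/mol apart, within the allowance.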